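What happens in this step, and how high is its barrier: `C[C@H](Sc1ccc(Cl)cc1)[C@@H](c1ccccc1)[OH:3].CC(C)[C:8](=O)[n+:5]1ccc(N2CCCC2)cc1.C[C:7](=O)[O-:1]>>CC(C)[C:8](=O)[O:3][C@H](c1ccccc1)[C@H](C)Sc1ccc(Cl)cc1.C[C:7](=O)[OH:1].c1c[n:5]ccc1N1CCCC1`?

Let us read the labels on the two sides together. O3-C8 forms and H3-O1 forms, while C8-N5 breaks and O3-H3 breaks. The change drawn is an acyl transfer from an acyl pyridinium ion to an alcohol, with a carboxylate taking the proton.

Now look at what stands around those atoms. In the substrate, O3 is the oxygen of the hydroxyl group and carries H3. Its carbon bears a phenyl ring and is joined to a second carbon, which holds a methyl group and a sulfur atom, and that sulfur carries a para-chlorophenyl ring. In the isobutyryl pyrrolidinopyridinium, C8 is the carbonyl carbon of the isobutyryl group and is bonded to N5, the ring nitrogen with the formal positive charge. A pyrrolidine ring stands on the ring carbon para to N5. In the acetate, O1 bears the formal negative charge and is bonded to C7.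

The drawing poses some questions that it cannot answer. How long is O3-C8 in the transition structure? How long is C8-N5 there? Is H3 nearer to O3 or to O1?

For comparison, the computation returns an O3-H3 distance of 1.01 Å at the path's reactant end and C8-N5 at 1.48 Å at the reactant end of the path. The structure we asked about has 2.06 Å for O3-C8 and 1.20 Å for H3-O1 and 1.52 Å for C8-N5 and 1.22 Å for O3-H3 in the transition state. The new bonds come out as O3-C8 at 1.36 Å at the path's end and H3-O1 at 0.98 Å at the end of the path.

GFN2-xTB yielded the Wiberg bond orders. With that meaning in hand, what orders do the forming and breaking bonds carry? Around the acyl carbon, the calculation reports O3-C8 with a bond order of 0.25 at the transition state and C8-N5 with a bond order of 0.84. Around H3, the computed values are O3-H3 with a bond order of 0.37 and H3-O1 with a bond order of 0.45. O1 is bonded to C7 as well. What order does that bond have? The optimised structure shows C7-O1 with a bond order of 1.33.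

Now the energy: what is the barrier, and where does the step finish? For these numbers, barriers are counted from the starting minimum, in gas-phase electronic energy; in that minimum the molecules lie together as one complex. The source of the coordinates and energies is OrbMol v2, which is a neural network potential. The potential imitates ωB97M-V/def2-TZVPD. A small network taught on like steps at the potential's target DFT level adjusted the electronic energies and left the geometries unchanged. This step has an activation barrier of 3.3 kcal/mol. For the whole step, the calculation arrives at a reaction energy that comes to -19.0 kcal/mol, between the path's two minima, the products lying together as one complex. A single arrangement and conformer of the partners was followed, and a lower one is not ruled out. Zero-point energy is not part of the electronic energies, while a hydrogen moves in this step. The path ends with the pyridine off the carbon, and a shallow adduct in between cannot be ruled out at the reference level.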